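In `COC(=O)[N-:9]/[N+:7](C)=[N:8]/C.C[Se][CH:6]=[CH2:2]>>COC(=O)[N:9]1[N:7](C)[N:8](C)[C@@H:6]([Se]C)[CH2:2]1`, N8-C6 forms and N9-C2 forms, while N8-N7 drops to a single bond and C6-C2 drops to a single bond. No atom leaves either partner: the product carries every atom of the two reactants. One reactant, `C/[N:8]=[N+:7](\C)[N-:9]C(=O)OC`, is a chain of three nitrogens. N9 carries the methoxycarbonyl group and a formal negative charge, the middle atom N7 carries a methyl group and a formal positive charge, and N8 carries a methyl group and is doubly bonded to N7. N9 and N8 are the two ends of this chain. The other reactant, `[CH2:2]=[CH:6][Se]C`, holds one carbon-carbon double bond: C6 carries a selenium atom with a methyl group on it, and C2 is the methylene end. Reading the labels gives the pairing: the chain end N8 meets C6, the carbon that bears selenium, and the chain end N9 meets the methylene end C2. At the saddle point of this step the reacting atoms N9, N7, N8, C6 and C2 form a ring of five atoms, and the transition state is exo. The product `COC(=O)[N:9]1[CH2:2][C@H:6]([Se]C)[N:8](C)[N:7]1C` is a saturated five-membered ring of three adjacent nitrogens and two carbons. In it N7 and N8 each keep their methyl group, C6 keeps its selenium substituent and is a stereocentre, and C2 is a ring methylene between C6 and N9. The formal charges on N9 and N7 are absent from the drawn product. How high is the barrier of this step?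

Each number in a solvent rests on single points at the gas-phase geometries, in electronic energy at B3LYP-D3(BJ)/def2-SVP, and is set against the gas phase; the barrier is counted from the complex of the two partners; up to 0.5 kcal/mol counts as about the same. The calculation gives the step a barrier of 18.0 kcal/mol in the gas phase. The three nitrogens N9, N7 and N8 remain linked in one chain in the drawn product. In acetonitrile the conductor-like model raises the barrier by 0.5 kcal/mol and SMD lowers it by 0.4 kcal/mol: both count as about the same as in the gas phase. The methoxycarbonyl group on N9 stands outside the ring of the drawn product. In toluene the conductor-like model raises the barrier by 0.3 kcal/mol and SMD lowers it by 0.6 kcal/mol: the first counts as about the same as in the gas phase. In the conductor-like model the barrier comes out about the same in acetonitrile and in toluene: 0.2 kcal/mol apart. The carbon-selenium bond at C6 is drawn on both sides of the arrow. The charges are IAO charges. The labelled atoms are the three chain nitrogens N9, N7 and N8 and the two carbons of the double bond, C6 and C2; at them N8-C6 forms, N9-C2 forms, N8-N7 drops to a single bond, C6-C2 drops to a single bond, and N7-N9 is drawn single on both sides. The labelled atoms bear 0.29 e less charge, whatever its sign, at the transition state than at the reactant end of the path. Of every 100 steps computed alike whose labelled atoms bear over 0.10 e less charge, signs aside, at the transition state, acetonitrile in the conductor-like model lowers the barrier in 31, leaves it about the same in 35 and raises it in 34: this step is one of the 35 with about the same barrier; in SMD acetonitrile leaves this step's barrier about the same.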